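`C1COC([C:2]#[N+:8][S-:5])O1.Clc1cccc([C:3]#[N:4])c1`

The single change between the two reactions is the group on C3, the carbon of the cyano group: a 3-chlorophenyl group in `N#Cc1cccc(Cl)c1`, a 1,3-dioxolan-2-yl group in `N#CC1OCCO1`. Both meet the same partner, `[S-:5][N+:8]#[C:2]C1OCCO1`, whose own 1,3-dioxolan-2-yl group stays on C2 throughout. For the 3-chlorophenyl member the reaction as drawn is `C1COC([C:2]#[N+:8][S-:5])O1.Clc1cccc([C:3]#[N:4])c1>>Clc1cccc(-[c:3]2[s:5][n:8][c:2](C3OCCO3)[n:4]2)c1`.

Two bonds form, C2-N4 and S5-C3, and between them they close the ring of the product. The varied group stands directly on a reacting atom: C3 gains the new bond to S5, and N4, its neighbour, gains the new bond to C2.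

What does this one change do to the barrier? What differs between the two transition states? And where does each step end?

Barrier first. Unless the sentence names something else, read every energy as electronic energy at ωB97M-V/def2-TZVP on geometries from B3LYP-D3(BJ)/def2-SVP in the gas phase and every barrier as measured from the separated molecules. In the calculation, going from the 1,3-dioxolan-2-yl member to the 3-chlorophenyl member raises the barrier in electronic energy above the separated molecules at ωB97M-V/def2-TZVP//B3LYP-D3(BJ)/def2-SVP in the gas phase by 2.8 kcal/mol, from 2.3 kcal/mol to 5.1 kcal/mol.

Now the transition states, one bond at a time. The varied group sits on C3, and the bond to ask about next is S5-C3. In the optimised structures, S5-C3 at the transition state of the 3-chlorophenyl member, 2.66 Å, is longer than that bond at the transition state of the 1,3-dioxolan-2-yl member, 2.53 Å. The other new bond, C2-N4, reaches from the neighbour of C3 to the carbon of the partner. The computed geometries add that C2-N4 at the transition state of the 1,3-dioxolan-2-yl member, 2.22 Å, is longer than that bond at the transition state of the 3-chlorophenyl member, 2.10 Å.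

By bond order is meant the Wiberg bond order in the IAO basis, at B3LYP-D3(BJ)/def2-SVP. How far have the two forming bonds come at each transition state? Here the calculation finds that the mean share of their change in bond order that the two forming bonds have made at the transition state of the 1,3-dioxolan-2-yl member, 20%, and that at the transition state of the 3-chlorophenyl member, 21%, are about the same. On the place along the path, the transition state is early in both members.

How evenly do the two bonds form? Looking at one member alone, at the transition state of the 3-chlorophenyl member, C2-N4 and S5-C3 are about equally far along. Side by side, the synchronicity at the transition state of the 1,3-dioxolan-2-yl member, 0.88, is smaller than that at the transition state of the 3-chlorophenyl member, 0.97.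

Where does each step end? With the ring closed, the reaction energy in electronic energy between the separate, relaxed molecules of the two sides at ωB97M-V/def2-TZVP//B3LYP-D3(BJ)/def2-SVP in the gas phase for the 3-chlorophenyl member, -62.2 kcal/mol, is higher than that for the 1,3-dioxolan-2-yl member, -63.6 kcal/mol.

Each member also has a second computed barrier, and the barrier in electronic energy above the separated molecules at B3LYP-D3(BJ)/def2-SVP in the gas phase for the 3-chlorophenyl member, 0.9 kcal/mol, is higher than that for the 1,3-dioxolan-2-yl member, -1.6 kcal/mol.

Which distance at the transition state goes with the barrier in this pair?

In this pair the lower barrier in electronic energy above the separated molecules at ωB97M-V/def2-TZVP//B3LYP-D3(BJ)/def2-SVP in the gas phase goes with the shorter S5-C3 distance at the transition state.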